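`O=C1CC[N+:2](=[CH2:5])[N-:6]1.CC(=O)O[CH:8]=[CH2:1]>>CC(=O)O[C@@H:8]1[N:6]2C(=O)CC[N:2]2[CH2:5][CH2:1]1`

`O=C1CC[N+:2](=[CH2:5])[N-:6]1.C[CH:8]=[CH2:1]>>C[C@@H:8]1[N:6]2C(=O)CC[N:2]2[CH2:5][CH2:1]1`

Each of the two reactions drawn here, read from left to right, is a 1,3-dipolar cycloaddition of an azomethine imine to an alkene.

One group on C8 is the single change: the acetoxy member carries an acetoxy group there, joined through its oxygen, and the methyl member carries a methyl group. The rest of the two drawings is identical. The azomethine imine in both is a five-membered ring built from two neighbouring nitrogens, two methylene carbons and a carbonyl carbon, with a methylene group standing outside the ring on the positively charged nitrogen. That nitrogen is N2, its outer carbon is C5, and the negatively charged N6 is bonded to the carbonyl carbon. The alkene partner is vinyl acetate in the acetoxy member and propene in the methyl member, and its double bond joins the methylene end C1 to C8. In both reactions two bonds form, C5-C1 and N6-C8, while C5-N2 drops to a single bond and C1-C8 drops to a single bond. The changed group therefore stands on an atom that takes up a new bond. Each product is a bicycle of two five-membered rings that share the bond between the two nitrogens.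

Both kinds of energy are computed on one set of geometries, optimised at B3LYP-D3(BJ)/def2-SVP, with the harmonic frequencies from there; the numbers compared are barriers at B3LYP-D3(BJ)/def2-SVP in the gas phase; two barriers that lie 1.0 kcal/mol or less apart count as too close to call; the two barriers have the same kind of zero: the separated molecules; a free energy here means 298.15 K and an ideal gas at 1 atm for every molecule; two freely moving molecules have become one body at the saddle point, which trades translation and rotation for vibration, and the free energy counts this trade where the electronic energy does not.

For the acetoxy member the barrier in electronic energy is 3.9 kcal/mol, for the methyl member it is 3.5 kcal/mol; with 0.4 kcal/mol between the two, the barriers are too close to call.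

The acetoxy member's barrier stands at 19.7 kcal/mol and the methyl member's at 18.3 kcal/mol in free energy; the gap is 1.4 kcal/mol, and the lower barrier is the methyl member's.

Going from electronic energy to free energy, the barrier of the acetoxy member moves by +15.8 kcal/mol, that of the methyl member by +14.8 kcal/mol: the gap (the methyl member's barrier less the acetoxy member's) goes from -0.4 kcal/mol to -1.4 kcal/mol and so moves by 1.0 kcal/mol.

For the 66 pairs counted in this class, which 96 reactions make up, the same change of the kind of energy moves a barrier by 15.1 kcal/mol in the median and a pair's gap by 0.5 kcal/mol, sizes without sign; eight of ten gaps move by 1.0 kcal/mol or less; where the gap is called in electronic energy, in 42 pairs, the order holds in free energy in 38, turns in none and is too close to call in 4; this pair is among those counted.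

For a further pair of this class, the gap in free energy is usually found within 1.0 kcal/mol of the gap in electronic energy; a single barrier is another matter: its median move, 15.1 kcal/mol, is at least twice the gap's, 0.5 kcal/mol; these numbers are on the change of the kind of energy alone, not on how true the harmonic treatment is.

Worked on this pair: a move of 1.0 kcal/mol, within the allowance of 1.0 kcal/mol; in electronic energy the two are too close to call; in free energy the methyl member has the lower barrier.

How often such an estimate holds was counted on some computed cases of the class; for further cases it may hold less often.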